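We start with what is on the board: `CO[C:1](=[CH2:3])[O:7][CH2:6]/[CH:2]=[CH:8]/c1cccc(F)c1>>CO[C:1]([CH2:3][C@@H:8](c1cccc(F)c1)[CH:2]=[CH2:6])=[O:7]`. C1 carries a methoxy group and O7, and it is double-bonded to the methylene end C3. O7 runs on to the methylene C6, which is bonded to C2. C2 is double-bonded to C8, and C8 carries a fluorophenyl ring, with the fluorine meta to the point of attachment.

As drawn, from left to right, this step is a Claisen-type [3,3]-sigmatropic rearrangement of an allyl vinyl or allyl aryl ether, sulfide or amine.

Reading across to the product, C3-C8 forms and O7-C6 breaks. C1-O7 rises to a double bond and C3-C1 drops to a single bond. C6-C2 rises to a double bond and C2-C8 drops to a single bond. The product is an ester: C1 is its carbonyl carbon, and C8 bears the fluorophenyl ring, a vinyl group and C3.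

What should the climb cost? The forecaster reasoned that the new bond at C8 would be held back by the lost conjugation between the ring and the alkene. It expected help from the electron-rich alkene at C1, and it thought that C1 with its oxygens would stabilise partial positive character in a dissociative transition state. The forecaster judged the barrier from this balance.

For the reaction energy the forecaster reasoned that a new carbon-carbon single bond and a strong carbonyl bond would replace a carbon-oxygen single bond and a carbon-carbon double bond. It expected the ester to be much the more stable end, and it thought the lost conjugation would take some of that back. It expected a strong release of energy, but an amount short of extreme.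

Now we turn to the calculation, where the reacting atoms form a ring of six atoms at the saddle point, a chair. For the energies, unless the sentence names something else, read every energy as electronic energy at ωB97M-V/def2-TZVP on geometries from B3LYP-D3(BJ)/def2-SVP in the gas phase and every barrier as measured from the reactant at its lowest located minimum. The calculation finds a barrier that comes to 24.6 kcal/mol in electronic energy above the reactant at its lowest located minimum at ωB97M-V/def2-TZVP//B3LYP-D3(BJ)/def2-SVP in the gas phase. The blind forecast of 26.0 kcal/mol for the barrier in electronic energy above the reactant at its lowest located minimum at ωB97M-V/def2-TZVP//B3LYP-D3(BJ)/def2-SVP in the gas phase was 1.4 kcal/mol too high, which counts as a hit.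

Now we move the starting point of the count, and we get a barrier that comes to 21.3 kcal/mol in electronic energy above the minimum at the reactant end of the path at ωB97M-V/def2-TZVP//B3LYP-D3(BJ)/def2-SVP in the gas phase.

The level of theory is next. On the geometries optimised at B3LYP-D3(BJ)/def2-SVP, the saddle point's and those of the minima on both sides, the barrier in electronic energy above the reactant at its lowest located minimum in the gas phase comes to 19.5 kcal/mol at B3LYP-D3(BJ)/def2-SVP, 25.7 kcal/mol at M06-2X/6-31G(d), 22.9 kcal/mol at PBE0-D3(BJ)/def2-SVP and 24.6 kcal/mol at ωB97M-V/def2-TZVP. From B3LYP-D3(BJ)/def2-SVP to M06-2X/6-31G(d)//B3LYP-D3(BJ)/def2-SVP the barrier, counted from the reactant at its lowest located minimum, rises by 6.2 kcal/mol; both barriers are in electronic energy in the gas phase. Likewise, from B3LYP-D3(BJ)/def2-SVP to PBE0-D3(BJ)/def2-SVP//B3LYP-D3(BJ)/def2-SVP the barrier, counted from the reactant at its lowest located minimum, rises by 3.4 kcal/mol; both barriers are in electronic energy in the gas phase.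

Last come the continuum media. At B3LYP-D3(BJ)/def2-SVP, in electronic energy, a conductor-like polarizable continuum model of acetonitrile in place of the gas phase moves the barrier, counted from the reactant at its lowest located minimum, by 0.6 kcal/mol: the two values count as about the same. At B3LYP-D3(BJ)/def2-SVP, in electronic energy, the SMD (solvation model based on density) continuum model of acetonitrile in place of the gas phase moves the barrier, counted from the reactant at its lowest located minimum, by 0.1 kcal/mol: the two values count as about the same. The second medium gets the same two models. At B3LYP-D3(BJ)/def2-SVP, in electronic energy, a conductor-like polarizable continuum model of toluene in place of the gas phase moves the barrier, counted from the reactant at its lowest located minimum, by 0.4 kcal/mol: the two values count as about the same. At B3LYP-D3(BJ)/def2-SVP, in electronic energy, the SMD (solvation model based on density) continuum model of toluene in place of the gas phase moves the barrier, counted from the reactant at its lowest located minimum, by 0.1 kcal/mol: the two values count as about the same.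

Where does the step lead? The step has a -33.4 kcal/mol reaction energy in electronic energy between the reactant and the product, each at its lowest located minimum at ωB97M-V/def2-TZVP//B3LYP-D3(BJ)/def2-SVP in the gas phase. The blind forecast of -22.0 kcal/mol for the reaction energy in electronic energy between the reactant and the product, each at its lowest located minimum at ωB97M-V/def2-TZVP//B3LYP-D3(BJ)/def2-SVP in the gas phase was 11.4 kcal/mol too high. The path shows a -35.7 kcal/mol reaction energy in electronic energy between the minima at the two ends of the path at ωB97M-V/def2-TZVP//B3LYP-D3(BJ)/def2-SVP in the gas phase. The path also shows a -33.2 kcal/mol reaction energy in electronic energy between the minima at the two ends of the path at B3LYP-D3(BJ)/def2-SVP in the gas phase.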